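`C[c:7]1[n:3][n:10][cH:2][n:8][n:6]1.c1cncc([C:11]#[CH:5])c1>>C[C@@:7]12[N:3]=[N:10][C@@H:2]([N:8]=[N:6]1)[C:11](c1cccnc1)=[CH:5]2`

`C[c:7]1[n:3][n:10][cH:2][n:8][n:6]1.CC(C)(C)[C:11]#[CH:5]>>CC(C)(C)[C:11]1=[CH:5][C@@:7]2(C)[N:3]=[N:10][C@@H:2]1[N:8]=[N:6]2`

One class holds both reactions shown: taken from left to right as drawn, either one is a Diels-Alder reaction of an azine with an alkyne.

The 3-pyridyl member and the tert-butyl member share one molecule on the left-hand side, `C[c:7]1[n:3][n:10][cH:2][n:8][n:6]1`: a six-membered ring of four nitrogen atoms and two carbon atoms, in which C7 carries a methyl group and C2 carries a hydrogen. The second molecule on that side, in each reaction, is a terminal alkyne, with a triple bond between C5 and C11 and a hydrogen on C5. The right-hand side of each reaction holds a single bicyclic molecule, in which C7 and C2 are the bridgeheads, joined by three bridges of two atoms each: N3-N10, N6-N8 and C5-C11. Two bonds form, C7-C5 and C2-C11, and each ties one alkyne carbon to one ring carbon. No bond between two atoms is lost outright. C5-C11, triple on the left-hand side, is double on the right-hand side. N3-N10 and N6-N8 each rise to a double bond, and C7-N3, C7-N6, N8-C2 and N10-C2 each drop to a single bond.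

The one group that changes is the substituent on C11: a 3-pyridyl ring, bound through a ring carbon, in the 3-pyridyl member, and a tert-butyl group, bound through its quaternary carbon, in the tert-butyl member. On each side it sits directly on an atom whose bonds change: on the left-hand side on the substituted alkyne carbon, on the right-hand side on the alkene carbon bonded to C2.

For both members the reaction energy is taken between the separate, relaxed molecules of the two sides, right-hand side less left-hand side; two reaction energies within 1.0 kcal/mol of each other are too close to call; otherwise the more negative one is named as the lower; what is compared throughout is the reaction energy at B3LYP-D3(BJ)/def2-SVP in the gas phase; the structures of reactants and products were optimised once, at B3LYP-D3(BJ)/def2-SVP, and their harmonic frequencies come from that level too; the conditions behind a free energy are an ideal gas at 1 atm for each molecule, and 298.15 K; two molecules end as one in both reactions: translation and rotation are given up for vibration, a loss of entropy that the free energy counts and the electronic energy does not.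

In electronic energy, -39.6 kcal/mol is computed as the reaction energy of the 3-pyridyl member, -40.6 kcal/mol as that of the tert-butyl member; the two differ by 1.0 kcal/mol: too close to call.

Taken in free energy, the reaction energy is -21.4 kcal/mol in the 3-pyridyl member's case and -22.6 kcal/mol in the tert-butyl member's; the difference comes to 1.2 kcal/mol, and the lower value belongs to the tert-butyl member.

The tert-butyl member's reaction energy less the 3-pyridyl member's equals the energy of an exchange on paper, in which the tert-butyl member's reaction runs forwards and the 3-pyridyl member's backwards.

The step from electronic energy to free energy changes the reaction energy of the 3-pyridyl member by +18.2 kcal/mol and that of the tert-butyl member by +18.0 kcal/mol; with its sign, the difference is -1.0 kcal/mol before and -1.2 kcal/mol after the change, 0.2 kcal/mol apart.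

From 84 reactions of this class 100 pairs were formed and counted: 1.0 kcal/mol is the median size of a difference's change, 16.9 kcal/mol that of a reaction energy's shift; in eight pairs out of ten the change is 1.6 kcal/mol or less; 82 pairs can be ranked in electronic energy, and in free energy the ranking is unchanged in 77, reversed in none and lost, as too close, in 5; the pairs counted for the class include this pair.

On a further pair from this class, the difference in electronic energy is kept as the estimate in free energy, with 1.6 kcal/mol either way covering eight cases out of ten; the ranking is kept in 77 of 82 ranked pairs; a difference changes by 1.0 kcal/mol in the median, a reaction energy on its own shifts by 16.9 kcal/mol: at least twice as much; what is measured is the change of the kind of energy, not the error of the harmonic treatment.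

Carried over unchanged, this pair's difference would be off by 0.2 kcal/mol, within the 1.6 kcal/mol allowed; no ranking can be given in electronic energy; in free energy the tert-butyl member is the lower.

How often such an estimate holds was counted on some computed cases of the class; for further cases it may hold less often.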